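As drawn, the isopropyl member is `CC(C)[C:2](C(C)C)=[C:9]=O.[CH:4]#[CH:6]>>CC(C)[C:2]1(C(C)C)[C:9](=O)[CH:4]=[CH:6]1` and the fluoro member is `O=[C:9]=[C:2](F)F.[CH:4]#[CH:6]>>O=[C:9]1[C:2](F)(F)[CH:6]=[CH:4]1`. Both show a ketene adding across acetylene to close a ring of four carbon atoms. C2-C6 and C9-C4 are the two new bonds. C9 bears the oxygen in both members. C2 bears the varied groups, two isopropyl groups in one member and two fluorine atoms in the other. The change sits directly on an atom that takes a new bond, and the carbon next to it takes the other.

From the structures one would expect the fluorine atoms to pull density out of the ketene and to leave C9 readier to bond to C4. The isopropyl groups should push density in and leave the ketene more reluctant. The forecaster reasoned that fluorine on C2 would ease the change of that carbon from planar to tetrahedral. It expected the branched isopropyl groups to resist compression into the ring and to hinder the approach of C6. The forecaster concluded that the fluoro member would have the lower barrier, and it guessed how wide the gap would be.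

The level is ωB97M-V/def2-TZVP//B3LYP-D3(BJ)/def2-SVP in the gas phase and the energies are given in electronic energy, unless something else is named; a barrier is counted from the separated molecules. The blind forecast that the fluoro member would have the lower barrier holds: the barrier in electronic energy above the separated molecules at ωB97M-V/def2-TZVP//B3LYP-D3(BJ)/def2-SVP in the gas phase for the isopropyl member, 33.6 kcal/mol, is higher than that for the fluoro member, 11.1 kcal/mol. On the width of the gap, the blind forecast of 7.0 kcal/mol for the gap by which the fluoro member would lie below the other, both barriers taken in electronic energy above the separated molecules at ωB97M-V/def2-TZVP//B3LYP-D3(BJ)/def2-SVP in the gas phase, came out 15.5 kcal/mol too small. In the calculation, the barrier in electronic energy above the separated molecules at ωB97M-V/def2-TZVP//B3LYP-D3(BJ)/def2-SVP in the gas phase of the isopropyl member lies 22.5 kcal/mol above that of the fluoro member. Beside these figures stands a second pair of barriers: the barrier in electronic energy above the separated molecules at B3LYP-D3(BJ)/def2-SVP in the gas phase for the fluoro member, 6.3 kcal/mol, is lower than that for the isopropyl member, 25.3 kcal/mol.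

Attention then turns to the two transition states, where the bond orders are of Wiberg's kind, in the IAO basis and the charges are IAO charges, at B3LYP-D3(BJ)/def2-SVP. The varied groups stand on C2. The next thing to ask is how far the new bonds have come. The mean share of their change in bond order that the two forming bonds have made at the transition state of the fluoro member, 23%, is smaller than that at the transition state of the isopropyl member, 42%. Placed on the path, the transition state of the fluoro member is early, and the transition state of the isopropyl member is central. Taking the two new bonds one against the other, C9-C4 is further along than C2-C6 at the transition state of the isopropyl member, and C9-C4 is further along than C2-C6 at the transition state of the fluoro member. The evenness of the two changes appears as a synchronicity of 0.54 at the transition state of the isopropyl member, beside a synchronicity of 0.49 at the transition state of the fluoro member.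

The charges begin at the atom that carries the varied groups: the charge on C2 at the transition state of the isopropyl member, -0.07 e, is more negative than that at the transition state of the fluoro member, 0.38 e. The carbon that bears the oxygen has its own comparison: the charge on C9 at the transition state of the fluoro member, 0.27 e, is more negative than that at the transition state of the isopropyl member, 0.30 e. On the acetylene side, the two members are about the same in the charge on C4 and the charge on C6, all at the transition state. For the finished ring, the calculation finds that the reaction energy in electronic energy between the separate, relaxed molecules of the two sides at ωB97M-V/def2-TZVP//B3LYP-D3(BJ)/def2-SVP in the gas phase for the isopropyl member, -42.2 kcal/mol, is higher than that for the fluoro member, -72.0 kcal/mol.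

Does the share of bond change made at the transition state go along with the barrier here?

In this pair the lower barrier in electronic energy above the separated molecules at ωB97M-V/def2-TZVP//B3LYP-D3(BJ)/def2-SVP in the gas phase goes with the smaller mean share of their change in bond order that the two forming bonds have made at the transition state.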